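Let us begin with what is drawn on the board. In `C/[N:7]=[C:8](/[O:3][c:2]1ccccc1)c1ccccc1` the oxygen O3 carries a phenyl ring through C2, the nitrogen N7 carries a methyl group, and C8, bonded to both O3 and N7, carries a second phenyl ring. The whole step is `C/[N:7]=[C:8](\c1ccccc1)[O:3][c:2]1ccccc1>>C[N:7]([C:8](c1ccccc1)=[O:3])[c:2]1ccccc1`. We see C2-N7 form and C2-O3 break, and the ring on O3 moves across to N7. Along the way O3-C8 rises to a double bond and C8-N7 drops to a single bond. The product, `C[N:7]([C:8](=[O:3])c1ccccc1)[c:2]1ccccc1`, has O3 as a carbonyl oxygen on C8.

Now we make our one change, and `C/[N:7]=[C:8](/[O:3][c:2]1ccccc1)c1ccc(C#N)cc1` is the new reactant. C8 is itself a reacting atom. The cyano group stands further off, at the para position of the ring attached to C8. The ring that migrates is the same in both members, and so is the methyl group on N7.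

What should the cyano group do from that position? The forecaster reasoned that it would act at second hand through C8 and would draw electron density away from N7. It reasoned that N7 would then be a weaker nucleophile toward C2. The forecaster expected the phenyl member to have the lower barrier and guessed a size for the gap.

We turn to the calculation, where the level is ωB97M-V/def2-TZVP//B3LYP-D3(BJ)/def2-SVP in the gas phase and the energies are given in electronic energy, unless something else is named; a barrier is counted from the reactant at its lowest located minimum. For the sign of the effect, the blind forecast that the phenyl member would have the lower barrier holds: the barrier in electronic energy above the reactant at its lowest located minimum at ωB97M-V/def2-TZVP//B3LYP-D3(BJ)/def2-SVP in the gas phase for the phenyl member, 40.2 kcal/mol, is lower than that for the 4-cyanophenyl member, 41.5 kcal/mol. The blind forecast of 1.2 kcal/mol for the gap by which the phenyl member would lie below the other, both barriers taken in electronic energy above the reactant at its lowest located minimum at ωB97M-V/def2-TZVP//B3LYP-D3(BJ)/def2-SVP in the gas phase, came out 0.1 kcal/mol too small, which counts as a hit. Put as a plain difference between our two molecules, the barrier in electronic energy above the reactant at its lowest located minimum at ωB97M-V/def2-TZVP//B3LYP-D3(BJ)/def2-SVP in the gas phase of the phenyl member lies 1.3 kcal/mol below that of the 4-cyanophenyl member.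

Next we look inside each transition state, and we need our terms for that: by bond order is meant the Wiberg bond order in the IAO basis, by charge the IAO charge, at B3LYP-D3(BJ)/def2-SVP. The bonds to ask about are C2-N7, at the nitrogen that attacks, and then C2-O3, with the charges on the reacting atoms beside them. In the optimised structures, the two members are about the same in the C2-N7 distance, the C2-O3 distance, the charge on C2, the charge on O3 and the charge on N7, all at the transition state. As for the position along the path, the transition state is central in both members.

At the product end of the step, the reaction energy in electronic energy between the separate, relaxed molecules of the two sides at ωB97M-V/def2-TZVP//B3LYP-D3(BJ)/def2-SVP in the gas phase for the 4-cyanophenyl member, -20.7 kcal/mol, and that for the phenyl member, -20.1 kcal/mol, are about the same. We come back to the barriers once more with the method used for the geometries, where the barrier in electronic energy above the reactant at its lowest located minimum at B3LYP-D3(BJ)/def2-SVP in the gas phase for the 4-cyanophenyl member, 40.5 kcal/mol, is higher than that for the phenyl member, 39.3 kcal/mol.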